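Which bonds are made and broken in `N#C[C:2]#[N+:5][CH-:10][C:4]1=[C:9]([CH3:7])CCCC1>>N#C/[CH:2]=[N:5]/[CH:10]=[C:4]1/CCCC[C:9]1=[CH2:7]`, and what stands at the atoms that change?

The step drawn here, read from left to right, is a [1,6] shift of hydrogen from a methyl group, cis to the dipole on the far carbon of the vinyl group, to the nitrile carbon of a C-vinyl nitrile ylide, giving a 2-azatriene.

The H7-C2 bond must form and the H7-C7 bond must break, with H7 passing from C7 to C2. In the reactant, C7 is the methyl carbon on C9, and C9 is joined by a double bond to C4 in a ring of six carbons. C4 carries C10, a carbon with one hydrogen and a formal negative charge. C10 is bonded to N5, which has a formal positive charge and a triple bond to C2. C2 bears a cyano group and no hydrogen. In the product, C2 carries the former H7 and the cyano group, and the nitrile carbon and the nitrogen are joined by a double bond. C7 is a methylene end, and C7-C9 rises to a double bond. C4-C10 rises to a double bond too, outside the ring. C9-C4 drops to a single bond. The product carries no formal charges.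

No structure was relaxed in a solvent model: each such model acts on the gas-phase geometries as they are; the level is B3LYP-D3(BJ)/def2-SVP throughout, and the kind of energy is electronic; as its zero a barrier has the reactant at its lowest located minimum. From the gas phase to a conductor-like polarizable continuum model of toluene this step's barrier goes from 15.6 kcal/mol to 16.3 kcal/mol; that makes a shift of +0.7 kcal/mol. Taking the 166 counted steps of the class together, the shifts centre on a median of +0.6 kcal/mol, with eight of ten inside +0.4 kcal/mol to +0.8 kcal/mol; this step belongs to those counted and lies within that span. With a further step of the class in view, to get the barrier in the conductor-like model of toluene, add 0.6 kcal/mol to the one in the gas phase; the margin that goes with the estimate is 0.2 kcal/mol, the span's greatest distance from the median; the margin takes up the spread of the shift: how near a continuum model comes to a real solvent is another matter. For the step at hand, 15.6 kcal/mol plus 0.6 kcal/mol gives 16.2 kcal/mol; the barrier computed in the conductor-like model of toluene is 16.3 kcal/mol, so that 0.1 kcal/mol lies between the two, inside the margin; with nothing added the gap would be 0.7 kcal/mol.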